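Which groups sit at the reacting atoms? The step as drawn is `[N-:9]=[N+:8]=[O:1].C[C:7](C1CCCC1)=[CH2:6]>>C[C@:7]1(C2CCCC2)[N:9]=[N:8][O:1][CH2:6]1`. C7 carries a methyl group and a cyclopentyl ring, while C6 is a methylene end with only hydrogens on it. In the other molecule, `[N-:9]=[N+:8]=[O:1]`, O1 and N9 stand at the two ends of a chain of three atoms, with N8 in the middle.

As drawn, from left to right, this step is a 1,3-dipolar cycloaddition of nitrous oxide to an alkene.

What must change? Two bonds form, O1-C6 and N9-C7. C6-C7 drops to a single bond, and O1-N8 drops to a single bond. The product has a ring of five atoms as drawn. At the saddle point, the reacting atoms form a ring of five atoms as well.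

A sceptic wants to know where those structures come from. The saddle point and the minima on both sides were optimised at B3LYP-D3(BJ)/def2-SVP, and every other level here is a single point on those geometries. Two questions are then open. How high is the barrier at each level? And how large is the shift from each level to the geometry's own?

Unless the sentence names something else, read every energy as electronic energy at B3LYP-D3(BJ)/def2-SVP in the gas phase and every barrier as measured from the separated molecules.

The starting figure from the calculation is a barrier of 23.8 kcal/mol at B3LYP-D3(BJ)/def2-SVP in the gas phase, in electronic energy, above the separated molecules. Single points on the same structures bring a barrier of 28.4 kcal/mol at ωB97X-D/def2-SVP//B3LYP-D3(BJ)/def2-SVP in the gas phase, in electronic energy, above the separated molecules. Beside it stands a barrier of 32.2 kcal/mol at ωB97X-D/def2-TZVP//B3LYP-D3(BJ)/def2-SVP in the gas phase, in electronic energy, above the separated molecules. The third single point of that family has a barrier of 28.6 kcal/mol at ωB97X-D/6-311+G(d,p)//B3LYP-D3(BJ)/def2-SVP in the gas phase, in electronic energy, above the separated molecules. The remaining level gives a barrier of 32.2 kcal/mol at M06-2X/def2-TZVP//B3LYP-D3(BJ)/def2-SVP in the gas phase, in electronic energy, above the separated molecules.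

What about the two ends of the path, the reactants and the product? The geometry's own level has a reaction energy of -9.5 kcal/mol at B3LYP-D3(BJ)/def2-SVP in the gas phase, in electronic energy, between the separate, relaxed molecules of the two sides. The single points in the same order bring a reaction energy of -13.8 kcal/mol at ωB97X-D/def2-SVP//B3LYP-D3(BJ)/def2-SVP in the gas phase, in electronic energy, between the separate, relaxed molecules of the two sides. Next stands a reaction energy of -9.2 kcal/mol at ωB97X-D/def2-TZVP//B3LYP-D3(BJ)/def2-SVP in the gas phase, in electronic energy, between the separate, relaxed molecules of the two sides. The third of that family has a reaction energy of -12.7 kcal/mol at ωB97X-D/6-311+G(d,p)//B3LYP-D3(BJ)/def2-SVP in the gas phase, in electronic energy, between the separate, relaxed molecules of the two sides. The remaining level gives a reaction energy of -11.9 kcal/mol at M06-2X/def2-TZVP//B3LYP-D3(BJ)/def2-SVP in the gas phase, in electronic energy, between the separate, relaxed molecules of the two sides.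

Now the second question, the size of each shift in the barrier, taken in the same order. For the opening single point, in electronic energy in the gas phase, the change from B3LYP-D3(BJ)/def2-SVP to ωB97X-D/def2-SVP//B3LYP-D3(BJ)/def2-SVP raises the barrier, counted from the separated molecules, by 4.6 kcal/mol. For the next one, in electronic energy in the gas phase, the change from B3LYP-D3(BJ)/def2-SVP to ωB97X-D/def2-TZVP//B3LYP-D3(BJ)/def2-SVP raises the barrier, counted from the separated molecules, by 8.4 kcal/mol. For the third of that family, in electronic energy in the gas phase, the change from B3LYP-D3(BJ)/def2-SVP to ωB97X-D/6-311+G(d,p)//B3LYP-D3(BJ)/def2-SVP raises the barrier, counted from the separated molecules, by 4.8 kcal/mol. For the remaining level, in electronic energy in the gas phase, the change from B3LYP-D3(BJ)/def2-SVP to M06-2X/def2-TZVP//B3LYP-D3(BJ)/def2-SVP raises the barrier, counted from the separated molecules, by 8.4 kcal/mol.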